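`C[C:2]([O:5][C@H:7](c1ccc(C#N)cc1)[CH:6]=[CH2:9])=[CH2:1]`

What does one group on C7 do to this reaction when everything else stays put? Take the 4-cyanophenyl member, `C[C:2]([O:5][C@H:7](c1ccc(C#N)cc1)[CH:6]=[CH2:9])=[CH2:1]>>C[C:2](=[O:5])[CH2:1][CH2:9]/[CH:6]=[CH:7]\c1ccc(C#N)cc1`, and set beside it the methylcarbamoyl member, `CNC(=O)[C@@H:7]([CH:6]=[CH2:9])[O:5][C:2](C)=[CH2:1]>>CNC(=O)/[CH:7]=[CH:6]\[CH2:9][CH2:1][C:2](C)=[O:5]`. Read the drawings with me. What happens to the atoms? C1-C9 forms and O5-C7 breaks in the same step. C2-O5 rises to a double bond, and so does C7-C6, while C1-C2 and C6-C9 each drop to a single bond.

Where is the change? C7 bears a 4-cyanophenyl ring in one member and a methylcarbamoyl group in the other. C7 is an atom of the bond that breaks, so you are changing a group right on the reacting atoms. That leaves you with several open questions. Does the barrier move? Does the breaking bond respond, or the new one? Does the charge on C7 shift? Does the step end somewhere else?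

Begin with the energy. The setting, unless another is named: electronic energy, ωB97M-V/def2-TZVP//B3LYP-D3(BJ)/def2-SVP, the gas phase, with a barrier measured from the reactant at its lowest located minimum. In the calculation, going from the 4-cyanophenyl member to the methylcarbamoyl member raises the barrier in electronic energy above the reactant at its lowest located minimum at ωB97M-V/def2-TZVP//B3LYP-D3(BJ)/def2-SVP in the gas phase by 1.1 kcal/mol, from 35.3 kcal/mol to 36.4 kcal/mol.

Now you look inside the two transition states. In each member the reacting atoms form a ring of six atoms in a boat, and in the methylcarbamoyl member the carbonyl group on C7 is s-cis, with its oxygen on the same side of its bond to C7 as the forming double bond C7-C6. Bond orders are Wiberg bond orders in the IAO basis and charges are IAO charges, at B3LYP-D3(BJ)/def2-SVP.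

Start with O5-C7, the bond on the group's own carbon. How does it compare across the pair? The two members are about the same in the O5-C7 distance, the charge on C1, the charge on O5 and the charge on C9, all at the transition state.

Now the new bond. How long is C1-C9 at each saddle point? C1-C9 at the transition state of the methylcarbamoyl member, 2.54 Å, is longer than that bond at the transition state of the 4-cyanophenyl member, 2.48 Å. Which bond has come further within each member? At the transition state of the 4-cyanophenyl member, C1-C9 is less advanced than O5-C7, and O5-C7 is further along than C1-C9 at the transition state of the methylcarbamoyl member. Where on the path does each saddle point sit? The transition state of the 4-cyanophenyl member is central, while the transition state of the methylcarbamoyl member is early.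

What about C7 itself, the atom carrying the group? The charge on C7 at the transition state of the methylcarbamoyl member, -0.04 e, is more negative than that at the transition state of the 4-cyanophenyl member, 0.01 e.

And where does the step end? The reaction energy in electronic energy between the reactant and the product, each at its lowest located minimum at ωB97M-V/def2-TZVP//B3LYP-D3(BJ)/def2-SVP in the gas phase for the 4-cyanophenyl member, -20.9 kcal/mol, and that for the methylcarbamoyl member, -20.8 kcal/mol, are about the same.

One last question: how do the two barriers compare at the level used for the structures themselves? The barrier in electronic energy above the reactant at its lowest located minimum at B3LYP-D3(BJ)/def2-SVP in the gas phase for the 4-cyanophenyl member, 28.1 kcal/mol, and that for the methylcarbamoyl member, 29.0 kcal/mol, are about the same.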